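One group is all that separates the two structures. In `[CH2:2]=[CH:3][C@H:7]([O:5][C:9](=[CH2:4])C)C(C)(C)C` the carbon C7 carries a tert-butyl group; in `C=C[C@@H](OCC)OC(=C)C` the same carbon carries an ethoxy group, and the rest of the molecule stays the same.

The tert-butyl member runs as `CC(C)(C)[C@H:7]([CH:3]=[CH2:2])[O:5][C:9](C)=[CH2:4]>>CC(C)(C)/[CH:7]=[CH:3]\[CH2:2][CH2:4][C:9](C)=[O:5]`, and the ethoxy member as `CCO[C@H:7]([CH:3]=[CH2:2])[O:5][C:9](C)=[CH2:4]>>CCO/[CH:7]=[CH:3]\[CH2:2][CH2:4][C:9](C)=[O:5]`. In both, C4-C2 forms and O5-C7 breaks. C9-O5 rises to a double bond and C7-C3 rises to a double bond, while C4-C9 drops to a single bond and C3-C2 drops to a single bond. The varied group stands directly on C7, an atom that loses a bond in this step. At the transition state the reacting atoms form a ring of six atoms, in a boat shape, for both members.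

What does that one group do to the barrier? What happens at O5-C7, the bond on the changed carbon, and what happens at the new bond C4-C2? Where does each step end?

Start with the height of the barrier, and with the terms in which it is counted. The level is ωB97M-V/def2-TZVP//B3LYP-D3(BJ)/def2-SVP in the gas phase and the energies are given in electronic energy, unless something else is named; a barrier is counted from the reactant at its lowest located minimum. For the two members, as computed, from the tert-butyl member to the ethoxy member the barrier in electronic energy above the reactant at its lowest located minimum at ωB97M-V/def2-TZVP//B3LYP-D3(BJ)/def2-SVP in the gas phase goes down by 9.1 kcal/mol, from 39.2 kcal/mol to 30.1 kcal/mol.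

Now the transition states, one bond at a time. The group stands on C7. The bond to ask about next is O5-C7. How stretched is it in each member? In the optimised structures, O5-C7 at the transition state of the ethoxy member, 2.04 Å, is longer than that bond at the transition state of the tert-butyl member, 2.00 Å. Bond orders come in here: bond orders are Wiberg bond orders in the IAO basis, at B3LYP-D3(BJ)/def2-SVP. How far has O5-C7 come by that measure? In the calculation, the share of its change in bond order that O5-C7 has made at the transition state of the ethoxy member, 66%, is larger than that at the transition state of the tert-butyl member, 60%.

The other bond in question is the new one, C4-C2, which joins the two methylene ends of the reactant. How close have those two carbons come? The saddle points give the answer: C4-C2 at the transition state of the tert-butyl member, 2.42 Å, is shorter than that bond at the transition state of the ethoxy member, 2.51 Å. And how much of its bond order has this bond gained? Here the share of its change in bond order that C4-C2 has made at the transition state of the tert-butyl member, 29%, and that at the transition state of the ethoxy member, 25%, are about the same.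

Within each member, which of the two bonds has come further? O5-C7 is further along than C4-C2 at the transition state of the tert-butyl member, and O5-C7 is further along than C4-C2 at the transition state of the ethoxy member. Where along the path do these saddle points lie? The transition state is central in both members.

Where does each step end? Both products carry a double bond from C9 to O5 and another from C7 to C3. As for the energy of the whole step, the reaction energy in electronic energy between the separate, relaxed molecules of the two sides at ωB97M-V/def2-TZVP//B3LYP-D3(BJ)/def2-SVP in the gas phase for the tert-butyl member, -15.6 kcal/mol, is higher than that for the ethoxy member, -18.6 kcal/mol.

And the barriers from the geometry calculation alone? There, the barrier in electronic energy above the reactant at its lowest located minimum at B3LYP-D3(BJ)/def2-SVP in the gas phase for the tert-butyl member, 32.2 kcal/mol, is higher than that for the ethoxy member, 23.7 kcal/mol.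

Does the C4-C2 distance at the transition state go along with the barrier in this pair?

In this pair the lower barrier in electronic energy above the reactant at its lowest located minimum at ωB97M-V/def2-TZVP//B3LYP-D3(BJ)/def2-SVP in the gas phase goes with the longer C4-C2 distance at the transition state.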